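Note to self on this fragmentation step. The forecaster could see the structures, the list of bonds that change, the level and the medium. It could see no energy, no length and no bond order from the calculation.

The step as drawn: `C[CH:2](C)[C:5](=O)[CH:6]1[CH2:3][CH:9]1C>>C[CH:2](C)[CH:6]=[C:5]=O.C[CH:9]=[CH2:3]`.

Reading the left side first. The reactant holds a three-membered ring with a methyl group on it. C6 is the ring atom joined to C3 and C9, and it also carries the carbonyl carbon C5. C9 bears the methyl group and C3 is the ring methylene. C5 keeps its oxygen and is joined on its other side to C2, the central carbon of the isopropyl group.

On the right side stand two molecules. One is a ketene with C5 in the middle, and C6 now carries the isopropyl group. The other is propene, made of C9 and C3 with the methyl group, where C3 is the methylene end.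

So the bookkeeping goes like this. C6-C9, C6-C3 and C2-C5 break, and C6-C2 forms. C6-C5 rises to a double bond, and so does C9-C3. C6 trades two ring partners for one new carbon partner, while C5 loses C2 and keeps its oxygen.

The forecaster pictured C6 as a carbene-like centre extruded from the ring, with the isopropyl group shifting onto it from C5. The forecaster reasoned that a stable ketone going over to two unsaturated fragments should be strongly endothermic. It expected the barrier to stand above those of ordinary pericyclic steps. The forecaster thought that the forming ketene should help somewhat. The forecaster argued that the isopropyl group should be a good migrating group, but it judged that this would not lower the cost much. The forecaster concluded that the barrier should lie in the range of deep-seated concerted fragmentations.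

For the shape of the saddle point, the forecaster reasoned that the ketene geometry would have to be largely developed before the fragments could part, and it concluded that the transition state should be late. C2 should sit bridging between C5 and C6 there. The forecaster expected C2-C5 to be stretched and C6-C2 to be already the shorter of the two.

Now the calculation, energies to begin with: barriers are counted from the minimum at the reactant end of the path; unless something else is named they are given in electronic energy, in the gas phase, at M06-2X/def2-TZVP//B3LYP-D3(BJ)/def2-SVP. Over the step as a whole the calculation gives a reaction energy of 25.5 kcal/mol in electronic energy between the minima at the two ends of the path at M06-2X/def2-TZVP//B3LYP-D3(BJ)/def2-SVP in the gas phase.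

How high is the climb? The barrier in electronic energy above the minimum at the reactant end of the path in the gas phase, always with the saddle point and the minima on both sides as optimised at B3LYP-D3(BJ)/def2-SVP, comes to 83.3 kcal/mol at B3LYP-D3(BJ)/def2-SVP, 84.1 kcal/mol at ωB97M-V/def2-TZVP and 86.3 kcal/mol at M06-2X/def2-TZVP. The blind forecast of 64.0 kcal/mol for the barrier in electronic energy above the minimum at the reactant end of the path at M06-2X/def2-TZVP//B3LYP-D3(BJ)/def2-SVP in the gas phase lies 22.3 kcal/mol under the calculated value.

Next the geometry, starting with the bond that C2 gives up. The path opens with C2-C5 measuring 1.53 Å at the reactant end of the path, and the saddle point has C2-C5 measuring 1.73 Å at the transition state. The forecast of 2.10 Å for C2-C5 is 0.37 Å longer than the calculated value.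

Then the new bond at the same carbon. The product side of the path holds C6-C2 measuring 1.52 Å at the product end of the path, and the saddle point holds C6-C2 measuring 2.11 Å at the transition state. The forecast of 2.00 Å for C6-C2 is 0.11 Å shorter than the calculated value and counts as a hit. Setting the two bonds at C2 side by side, C2-C5 at the transition state, 1.73 Å, is shorter than C6-C2, 2.11 Å. The forecast that C6-C2 would already be the shorter of the two does not hold.

What about the ring? The path opens with C6-C9 measuring 1.54 Å at the reactant end of the path and C6-C3 measuring 1.52 Å. At the saddle point the calculation has C6-C9 measuring 2.65 Å at the transition state and C6-C3 measuring 2.72 Å.

Now to bonding, and what the word means here: by bond order is meant the Wiberg bond order in the IAO basis, by charge the IAO charge, at B3LYP-D3(BJ)/def2-SVP. The two ring bonds at C6 carry a C6-C9 bond order of 0.08 at the transition state and a C6-C3 bond order of 0.08. The two bonds at C2 carry a C2-C5 bond order of 0.60 and a C6-C2 bond order of 0.31. The remaining pair of bonds carry a C6-C5 bond order of 1.56 and a C9-C3 bond order of 1.86.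

How far has each bond come? C6-C9 has covered 91% of the way to its product bond order, and C6-C3 has covered 91% of the way to its product bond order. C2-C5 has covered 39% of the way to its product bond order, and C6-C2 has covered 31% of the way to its product bond order. On average the four forming and breaking bonds stand at 63% of their change in bond order. Beside that figure stands a synchronicity of 0.70 at the transition state. Along the path the bonds change in one stage. Along the path C6-C9 changes before C2-C5, and along the path C6-C2 lags behind C6-C9.

The blind forecast that the transition state would be late holds: the transition state is late.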